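`[O:6]=[C:3]([N:4]([CH3:5])[CH2:2]C)[O:1]C[C@@H]1CCCN(C1)Cc1ccccc1`

Start at the nitrogen N4, which carries a methyl group, C5, and an ethyl group attached through C2. Its third neighbour is the carbonyl carbon C3, which also holds the carbonyl oxygen O6 and the oxygen O1. From O1 a methylene leads to a piperidine ring, and the nitrogen of that ring bears a benzyl group. Here is the drawing: `[O:6]=[C:3]([N:4]([CH3:5])[CH2:2]C)[O:1]C[C@@H]1CCCN(C1)Cc1ccccc1`

A neural network potential named OrbMol v2 gave both energies and geometries. The moving part is C3-N4, the bond joining those two centres, and the methyl and ethyl groups ride along with N4 as it turns. No bond forms or breaks: this is a turn around the bond from carbon to nitrogen in a carbamate.

The forecaster began with N4 feeding its lone pair into the carbonyl, which gave C3-N4 partial double-bond character that rotation had to break. It reasoned that carbamates hold this overlap less tightly than amides, because O1 donates into the same carbonyl and competes with N4, and it placed the barrier somewhat below that of a simple amide. Steric relief from the twist, it thought, would trim the barrier a little further. With methyl and ethyl alike in size, it took the two end forms as almost equal in energy, the ethyl moving from the O1 side to the O6 side. It treated the benzyl piperidine end as a spectator, its ring nitrogen too far away to matter, provided that end kept its conformation. At the top of the barrier it pictured N4 pyramidalized, with its lone pair in the carbamate plane and turned to limit repulsion with the oxygens. With the overlap lost, it looked for the axis to stretch toward a single bond between carbon and an amine nitrogen.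

On to what the calculation gave. Gas-phase electronic energy is meant, measured from the starting minimum. The rotation crosses a 16.6 kcal/mol barrier. The barrier rests on a single starting conformer. On the barrier the forecaster named 15.0 kcal/mol, which is 1.6 kcal/mol too low. Just one of the two ways over the top was followed.

Now compare the two ends of the path. The end minus the start is 0.7 kcal/mol, too little to call one the lower. In the starting form C5 stands on the side of O6, and in the final form C2 does. The potential stands in for ωB97M-V with def2-TZVPD.

Next come the atoms around the axis, in order: first the torsions, then N4, then the bonds at C3. The dihedral angle O6-C3-N4-C2 passes from about 175° in the starting form to 67° at the top of the barrier and to about 0° in the final form. At the top of the barrier the torsion angle O6-C3-N4-C5 comes to -63°; it is about 10° in the starting form and about -170° in the final form. At the top of the barrier both groups on N4 lean toward O6, one on each face of the carbonyl plane. The total of the bond angles around N4 goes from 359° in the starting form to about 340° at the top of the barrier and to 359° in the final form.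

Over at C3, the two bonds to oxygen get their own line in these notes. In the starting form C3-O1 is 1.35 Å, at the top of the barrier 1.33 Å, in the final form 1.35 Å. At the top of the barrier C3-O6 stands at 1.21 Å; it is 1.21 Å in the starting form and 1.22 Å in the final form.

The axis comes last, the bond that the whole motion turns on. C3-N4 is 1.42 Å at the top of the barrier, against 1.36 Å in the starting form and 1.35 Å in the final form. Final line of the scorecard: the forecast of 1.44 Å for the axis at the transition state ended up 0.02 Å too long.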